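The forecaster thought of roles as soon as it saw the two structures. I write the step down: `Br[C:9](=[CH2:6])[CH:3]=[O:5].CO[C:1]1=[CH:2]CCCC1>>CO[C@:1]12CCCC[C@H:2]1[CH2:6][C:9](Br)=[CH:3][O:5]2`. The step drawn here, read from left to right, is a hetero-Diels-Alder reaction of a heterodiene with an alkene. The group on the reacting carbon of the ring sits under the diene's two inner atoms, and the ring that holds the reacting double bond points away from them. Partner A is `[CH2:6]=[C:9](Br)[CH:3]=[O:5]`, which bears C3, O5, C6 and C9, and partner B is `CO[C:1]1=[CH:2]CCCC1`, which bears C1 and C2.

I read the drawing and commit to it. In partner A, C9 carries the bromine and C6 is the methylene end. C3 carries O5. In partner B, C1 carries the methoxy group and C2 carries a hydrogen. Two bonds must form, C6-C2 and O5-C1. The new ring in the product has six atoms: O5, C1, C2, C6, C9 and C3. C6-C9 drops to a single bond. C3-O5 drops to a single bond. C2-C1 drops to a single bond. C9-C3 rises to a double bond. That is my inventory of the drawing.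

Now the forecaster's line of thought. The forecaster reasoned that the methoxy group on C1 pushes density onto C2. It reasoned that O5 and the bromine pull density out of the carbon-carbon double bond of partner A, so that C6 should be the electrophilic site. The forecaster expected C2 to attack C6. O5 should close onto C1 only as charge builds there. The forecaster concluded that the transition state should be early, with one bond strongly developed and the ring still open. It expected a compact C6-C2 contact and a long O5-C1 contact. The forecaster judged the barrier from well matched partners, activation by the bromine and a complex that preorganizes the pair.

I go to the geometry. How close have the two ends come? The optimised structure has C6-C2 at 1.86 Å at the transition state. The forecast of 2.08 Å for C6-C2 turned out 0.22 Å too long. I take the oxygen end next and write down O5-C1 at 2.91 Å. The forecast of 2.65 Å for O5-C1 turned out 0.26 Å too short. For scale I note C6-C2 at 1.54 Å at the product end of the path and O5-C1 at 1.44 Å.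

Lengths alone leave me short of a position on the path, and I want bond orders. The bond orders are of Wiberg's kind, in the IAO basis and the charges are IAO charges, at B3LYP-D3(BJ)/def2-SVP. The forming bonds come with a C6-C2 bond order of 0.58 at the transition state and an O5-C1 bond order of 0.08. What about the bonds of the drawn skeleton? In partner A I note a C9-C3 bond order of 1.31, a C6-C9 bond order of 1.31 and a C3-O5 bond order of 1.58. In partner B I note a C2-C1 bond order of 1.30. How far has each forming bond come? C6-C2 has made 59% of its change in bond order. O5-C1 has made 9% of its change in bond order. On average the two forming bonds stand at 34% of their change in bond order. The blind forecast that the transition state would be early holds: the transition state is early. Along the path O5-C1 lags behind C6-C2. Along the path the bonds change in one stage.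

Which way has charge gone? Partner A has taken up 0.41 e of charge at the transition state, and partner B has given up 0.41 e of charge at the transition state. I check two atoms, each at both points. O5 carries -0.39 e on O5 at the reactant end of the path, then -0.53 e on O5 at the transition state. C1 carries 0.18 e on C1 at the reactant end of the path, then 0.30 e on C1 at the transition state.

That settles the structure, and I move to energy. Here the level is ωB97M-V/def2-TZVP//B3LYP-D3(BJ)/def2-SVP in the gas phase, energies are told in electronic energy with zero-point energy and a barrier is measured from the complex of the two partners, save where something else is named. What does reshaping the two partners cost? The 16.7 kcal/mol of electronic energy to distort partner A, the 16.3 kcal/mol of electronic energy to distort partner B and the electronic interaction energy of -25.3 kcal/mol between them add up to the barrier of 7.7 kcal/mol in electronic energy above the separated molecules at B3LYP-D3(BJ)/def2-SVP in the gas phase. The electronic distortion energy of partner A at B3LYP-D3(BJ)/def2-SVP in the gas phase, 16.7 kcal/mol, and that of partner B, 16.3 kcal/mol, are about the same. Over the whole step I note a reaction energy of -30.7 kcal/mol at ωB97M-V/def2-TZVP//B3LYP-D3(BJ)/def2-SVP in the gas phase, in electronic energy with zero-point energy, between the minima at the two ends of the path. One question remains: how high is the pass from the complex? The calculation arrives at an 18.8 kcal/mol barrier at ωB97M-V/def2-TZVP//B3LYP-D3(BJ)/def2-SVP in the gas phase, in electronic energy with zero-point energy, above the complex of the two partners. The blind forecast of 13.5 kcal/mol for the barrier in electronic energy with zero-point energy above the complex of the two partners at ωB97M-V/def2-TZVP//B3LYP-D3(BJ)/def2-SVP in the gas phase turned out 5.3 kcal/mol too low.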